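What sits around the reacting atoms in `N(C(OC(C)(C)C)=O)CC(N1[C@H](CCC1)C(N1[CH:1][C@H]1C(=O)O)=O)=O.O=C([CH:2]=[CH2:4])OC>>[C@@H:1]1(N([C@@H]1C(O)=O)C([C@@H]1N(CCC1)C(CNC(OC(C)(C)C)=O)=O)=O)[CH2:4][CH:2]C(=O)OC`? In the substrate, C1 belongs to a three-membered ring: it carries one hydrogen and an unpaired electron, and its ring neighbours are the acylated nitrogen and the carbon bearing the carboxylic acid group. In the methyl acrylate, C4 is the methylene end of the double bond, and C2 carries the ester group.

The change drawn is an attack of a carbon radical on an alkene that carries an acceptor group.

One new bond forms, C1-C4, and C4-C2 becomes a single bond. In the product, the unpaired electron stands on C2, next to the ester group. Two questions are open. How far apart are C1 and C4 in the transition structure, and how much has the double bond stretched there? And what does the step cost, and where does it finish?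

The transition state shows C1-C4 measuring 2.37 Å at the saddle, alongside a C4-C2 distance of 1.35 Å in the transition structure. What do these lengths stand against? The alkene bond shows C4-C2 measuring 1.32 Å at the reactant end. For comparison, the two bonds in the product show C1-C4 measuring 1.52 Å at the end of the path and a C4-C2 distance of 1.48 Å in the path's last minimum.

Now the energies: barriers start from the two partners' complex, as gas-phase electronic energy.

The geometries and energies were produced by OrbMol v2, which is a neural network potential.

How high is the climb? This addition has a 4.0 kcal/mol barrier. And where does the step finish? The calculation places it at a -33.8 kcal/mol reaction energy, from start to end of the path. The barrier is counted from one arrangement and conformer of the partners, and a lower one may exist. The potential imitates ωB97M-V with def2-TZVPD.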